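In the drawing `COC(=O)[C:1]1=[C:9](N(C)C(C)=O)[C@@H:4]2O[C@H:3]1[CH:8]=[CH:7]2>>COC(=O)[C:1]#[C:9]N(C)C(C)=O.o1[cH:4][cH:7][cH:8][cH:3]1`, the left-hand molecule carries a methyl ester on C1 and, on C9, a nitrogen that holds one methyl group and one acetyl group. As drawn, from left to right, this step is a retro-Diels-Alder loss of an alkyne from a 7-oxanorbornadiene to a furan. C1 and C9 share a carbon-carbon double bond in that molecule, and neither of them holds a hydrogen. Next to them stand C3, joined to C1, and C4, joined to C9. Each of these two carbons holds one hydrogen, and a single oxygen atom bridges them. C7 and C8 share the second double bond of the bicycle and hold one hydrogen each, with C7 joined to C4 and C8 joined to C3. These six carbons form a six-membered ring, and the oxygen bridge closes two five-membered rings across it.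

The right-hand side has two separate molecules. One is the alkyne, an open chain with C1 and C9 as its triple-bonded carbons, the ester on C1 and the acetyl-bearing nitrogen on C9. The other is furan, a five-membered ring of four carbons and one oxygen, with C3 and C4 flanking the oxygen and one hydrogen on each carbon. Two bonds break, C4-C9 and C3-C1. No pair of atoms is newly bonded on the right. C1-C9 rises to a triple bond. In the furan, with its double bonds written out, C4-C7 rises to a double bond, C8-C3 rises to a double bond, and C7-C8 drops to a single bond.

The geometries come from B3LYP-D3(BJ)/def2-SVP and stay the same at both levels; by reaction energy is meant the difference between the separate, relaxed molecules of the two sides; the comparison is of electronic energies in the gas phase. At M06-2X/def2-TZVP this step's reaction energy is 17.5 kcal/mol; at ωB97M-V/def2-TZVP it is 22.5 kcal/mol, a shift of +5.0 kcal/mol. Within the class, over 242 counted steps, the same change of level shifts the reaction energy by +4.5 kcal/mol in the median, by +3.7 kcal/mol to +5.5 kcal/mol in eight of ten; this step, one of those counted, lies inside that span. On a further step of the class, the class's rule gives its reaction energy at ωB97M-V/def2-TZVP as the one at M06-2X/def2-TZVP plus 4.5 kcal/mol; the margin is 1.0 kcal/mol, that span's farthest reach from its median; that margin is on the change of level alone. On this step: 17.5 kcal/mol plus 4.5 kcal/mol gives 22.0 kcal/mol, where ωB97M-V/def2-TZVP gives 22.5 kcal/mol; the difference, 0.5 kcal/mol, is inside the margin.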